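In `CC1N[NH:2][CH:5]1[CH:4]=[C:6]=[O:9]>>CC1N[NH:2][C:6](=[O:9])[CH:4]=[CH:5]1`, the bond N2-C6 has to be made and the bond N2-C5 has to be broken. Steps of two public data sets, computed anew, with the same pattern of forming, breaking and order-changing bonds between the same elements make up its class.

The reactant `CC1N[NH:2][CH:5]1[CH:4]=[C:6]=[O:9]` is a single molecule: a saturated four-membered ring of two carbons and two adjacent nitrogens, with a ketene group on one of the ring carbons. That ring carbon is C5. It carries one hydrogen and is bonded to N2, to C4 and to the other ring carbon, which bears a methyl group and one hydrogen. N2 carries one hydrogen and is bonded to C5 and to the second ring nitrogen. C4 carries one hydrogen and is doubly bonded to C6. C6 bears no hydrogen, has C4 and O9 as its two neighbours, and is doubly bonded to each of them. Both ends of the new bond lie in this one molecule, where N2 and C6 are linked through C5 and C4.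

The step moves N2 from one carbon to another: N2-C5 breaks and N2-C6 forms. C6-C4 drops to a single bond, and C4-C5 rises to a double bond. C6-O9 is drawn as a double bond on both sides of the reaction. At the saddle point, N2, C5, C4 and C6 form a ring of four of the five labelled atoms, and C6-O9 lies outside that ring.

The product `CC1[CH:5]=[CH:4][C:6](=[O:9])[NH:2]N1` is a six-membered ring, a cyclic amide in which C6 is a carbonyl carbon bearing O9 and N2, and in which C4 and C5, each with one hydrogen, are the ends of a new ring double bond.

Electronic energies in the gas phase, barriers from the minimum at the reactant end of the path; both levels on geometries from B3LYP-D3(BJ)/def2-SVP. This step's barrier is 32.0 kcal/mol at M06-2X/def2-TZVP and 30.5 kcal/mol at ωB97M-V/def2-TZVP: it moves by -1.5 kcal/mol. That move has a median of -1.5 kcal/mol in its class (181 steps computed alike) and runs from -2.2 kcal/mol to -0.9 kcal/mol in eight of ten: this step lies inside that span. In eight of ten or more of these steps the class's median, added to the barrier at M06-2X/def2-TZVP, gave the barrier at ωB97M-V/def2-TZVP to within 0.7 kcal/mol: on a next step of the class computed alike allow for that much. For this step the sum is 30.5 kcal/mol and the barrier at ωB97M-V/def2-TZVP 30.5 kcal/mol: 0.0 kcal/mol apart, within the allowance; with nothing added the two barriers lie 1.5 kcal/mol apart; this step is one of the 181 steps counted.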